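`CC[C:6](=[O:3])/[C:5](C(F)F)=[C:7](/C)[O:8][C:9](C)=O`

How high is the barrier for moving this acyl group from one oxygen to the other, and how much does the number depend on the level of theory?

Start with the bonds O3-C9 and O8-C9 in `CC[C:6](=[O:3])/[C:5](C(F)F)=[C:7](/C)[O:8][C:9](C)=O>>CC/[C:6]([O:3][C:9](C)=O)=[C:5](\C(F)F)[C:7](C)=[O:8]`. O3-C9 forms and O8-C9 breaks. C9 is the acyl carbon; its methyl group and its carbonyl oxygen stay on it throughout, and only its partner changes. On the left, O8 is bonded to C7 and O3 is a ketone oxygen on C6, the carbon that bears the ethyl group. On the right, the two oxygens have swapped roles. The backbone has to answer: C5-C7 drops to a single bond, C6-C5 rises to a double bond, C7-O8 rises to a double bond, and O3-C6 drops to a single bond. The difluoromethyl group stays on C5. The step drawn here, read from left to right, is a 1,5-shift of an acyl group between the two oxygens of an enol ester of a 1,3-dicarbonyl compound.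

The saddle point and the minima on both sides were optimised at B3LYP-D3(BJ)/def2-SVP in the gas phase. Every other level here is a single point on those geometries. That leaves three questions open. How high is the barrier at the level of the optimisation? What does each other level give? And how far from the first number does each one lie?

Barriers are counted from the reactant at its lowest located minimum; unless something else is named they are given in electronic energy, in the gas phase, at B3LYP-D3(BJ)/def2-SVP. For this step the calculation finds a barrier of 11.2 kcal/mol in electronic energy above the reactant at its lowest located minimum at B3LYP-D3(BJ)/def2-SVP in the gas phase. Change the basis set alone and the answer is a barrier of 11.1 kcal/mol in electronic energy above the reactant at its lowest located minimum at B3LYP-D3(BJ)/def2-TZVP//B3LYP-D3(BJ)/def2-SVP in the gas phase. The next functional, on that basis set, yields a barrier of 10.7 kcal/mol in electronic energy above the reactant at its lowest located minimum at PBE0-D3(BJ)/def2-TZVP//B3LYP-D3(BJ)/def2-SVP in the gas phase. A further functional, tried with two basis sets, yields a barrier of 14.9 kcal/mol in electronic energy above the reactant at its lowest located minimum at M06-2X/6-311+G(d,p)//B3LYP-D3(BJ)/def2-SVP in the gas phase. With its second basis set the answer is a barrier of 15.3 kcal/mol in electronic energy above the reactant at its lowest located minimum at M06-2X/def2-TZVP//B3LYP-D3(BJ)/def2-SVP in the gas phase. The last functional brings a barrier of 13.7 kcal/mol in electronic energy above the reactant at its lowest located minimum at ωB97X-D/def2-SVP//B3LYP-D3(BJ)/def2-SVP in the gas phase.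

Now the two ends of the step. Each side has one ketone and one enol ester, with the groups placed differently. What separates them in energy? Start with a reaction energy in electronic energy between the separate, relaxed molecules of the two sides at B3LYP-D3(BJ)/def2-SVP in the gas phase that comes to 0.3 kcal/mol. Beside it stand a reaction energy in electronic energy between the separate, relaxed molecules of the two sides at B3LYP-D3(BJ)/def2-TZVP//B3LYP-D3(BJ)/def2-SVP in the gas phase that comes to 0.2 kcal/mol and a reaction energy in electronic energy between the separate, relaxed molecules of the two sides at PBE0-D3(BJ)/def2-TZVP//B3LYP-D3(BJ)/def2-SVP in the gas phase that comes to 0.5 kcal/mol. The next two are a reaction energy in electronic energy between the separate, relaxed molecules of the two sides at M06-2X/6-311+G(d,p)//B3LYP-D3(BJ)/def2-SVP in the gas phase that comes to 0.3 kcal/mol and a reaction energy in electronic energy between the separate, relaxed molecules of the two sides at M06-2X/def2-TZVP//B3LYP-D3(BJ)/def2-SVP in the gas phase that comes to 0.5 kcal/mol. Then comes a reaction energy in electronic energy between the separate, relaxed molecules of the two sides at ωB97X-D/def2-SVP//B3LYP-D3(BJ)/def2-SVP in the gas phase that comes to 0.7 kcal/mol.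

Back to the barrier, and to the third question, taking the levels in the same order. Begin with the basis set: in electronic energy in the gas phase, the change from B3LYP-D3(BJ)/def2-SVP to B3LYP-D3(BJ)/def2-TZVP//B3LYP-D3(BJ)/def2-SVP moves the barrier, counted from the reactant at its lowest located minimum, by 0.1 kcal/mol, which counts as about the same. For the next functional, in electronic energy in the gas phase, the change from B3LYP-D3(BJ)/def2-SVP to PBE0-D3(BJ)/def2-TZVP//B3LYP-D3(BJ)/def2-SVP moves the barrier, counted from the reactant at its lowest located minimum, by 0.5 kcal/mol, which counts as about the same. Turning to the functional tried with two basis sets, in electronic energy in the gas phase, the change from B3LYP-D3(BJ)/def2-SVP to M06-2X/6-311+G(d,p)//B3LYP-D3(BJ)/def2-SVP raises the barrier, counted from the reactant at its lowest located minimum, by 3.8 kcal/mol. With its second basis set, in electronic energy in the gas phase, the change from B3LYP-D3(BJ)/def2-SVP to M06-2X/def2-TZVP//B3LYP-D3(BJ)/def2-SVP raises the barrier, counted from the reactant at its lowest located minimum, by 4.2 kcal/mol. And for the last level, in electronic energy in the gas phase, the change from B3LYP-D3(BJ)/def2-SVP to ωB97X-D/def2-SVP//B3LYP-D3(BJ)/def2-SVP raises the barrier, counted from the reactant at its lowest located minimum, by 2.6 kcal/mol.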